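Let us read the board from the reacting atoms outward. In `CC[C:8](C)=[C:2]=O`, C8 carries an ethyl group and a methyl group, and it is double-bonded to C2, which is double-bonded to its oxygen. In `COC(=O)OC[CH:3]=[O:4]`, C3 bears one hydrogen and is double-bonded to O4, and next to C3 sits a methylene group whose oxygen leads on to a carbonate with a methyl end. Drawn whole, the step is `CC[C:8](C)=[C:2]=O.COC(=O)OC[CH:3]=[O:4]>>CC[C@:8]1(C)[C:2](=O)[O:4][C@@H:3]1COC(=O)OC`. As drawn, from left to right, this step is a [2+2] cycloaddition of a ketene with a carbonyl compound to a beta-lactone. The new bonds are C8-C3 and C2-O4. C8-C2 drops to a single bond and C3-O4 drops to a single bond. In the drawn `CC[C@]1(C)C(=O)O[C@@H]1COC(=O)OC` we count a ring of four atoms, and the ring holds one oxygen.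

What should a chemist make of this from the structures alone? The forecaster reasoned that C2 would be strongly electrophilic. The forecaster expected the lone pair on O4 to reach C2 first. The forecaster thought that C8 would swing onto C3 only afterwards. That order would make C2-O4 change before C8-C3. The path should then run in two stages through a single transition state. The transition state should sit at a central place along the overall change. The forecaster expected the ethyl and methyl groups on C8 to raise the barrier above that of a bare ketene.

Now we walk the path from the reactant end. From here on, energies are given in electronic energy at B3LYP-D3(BJ)/def2-SVP in the gas phase, unless something else is named, and a barrier is counted from the complex of the two partners. By bond order is meant the Wiberg bond order in the IAO basis, by charge the IAO charge.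

Where does the transition state lie? The transition state comes at 35% of the stretch of the path in which the bonds change. The blind forecast that the transition state would be central does not hold: judged by how far the bond changes have come at the transition state, 34% on average (under 40% early, over 60% late), the transition state is early; the per cent of the stretch says where it lies on the way, which is another measure.

How high is that point? The calculation gives a barrier in electronic energy above the complex of the two partners at ωB97M-V/def2-TZVP//B3LYP-D3(BJ)/def2-SVP in the gas phase that comes to 28.0 kcal/mol. Beside that stands a barrier in electronic energy above the complex of the two partners at B3LYP-D3(BJ)/def2-SVP in the gas phase that comes to 26.2 kcal/mol. The blind forecast of 30.0 kcal/mol for the barrier in electronic energy above the complex of the two partners at B3LYP-D3(BJ)/def2-SVP in the gas phase came out 3.8 kcal/mol too high.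

Do the two new bonds change together or one after the other? C8-C3 is half changed at 42% of the stretch of the path in which the bonds change; C2-O4 is half changed at 47% of that stretch. As to the sequence, the blind forecast that C2-O4 would change before C8-C3 along the path stays open: the calculation does not settle it. On the form of the path, the forecast that the path would run in two stages does not hold: the path has a single stage.

Next we look at C8 and C3, and at C2 and O4. 50% into the stretch of the path in which the bonds change, the electronic energy at B3LYP-D3(BJ)/def2-SVP in the gas phase stands at 20.1 kcal/mol above the complex of the two partners; C8-C3 is 2.02 Å long (bond order 0.60), C2-O4 is 1.76 Å long (0.57). The same atoms, C8, C3, C2 and O4, come up once more. 99% into that stretch the energy stands at -15.1 kcal/mol; C8-C3 is 1.58 Å long (bond order 0.93), C2-O4 is 1.39 Å long (0.97).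

At 99% of that stretch the path is not yet at its end: the energy there lies 14.1 kcal/mol above the minimum at the product end of the path. Overall the calculation finds a -29.2 kcal/mol reaction energy in electronic energy between the minima at the two ends of the path at B3LYP-D3(BJ)/def2-SVP in the gas phase.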